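I start with what is drawn: `C[C@@:7](c1ncco1)([CH2:9][CH:6]=[CH2:5])[CH:3]=[CH2:8]`. C7 carries four carbon groups: a methyl group, an oxazolyl ring, the allyl arm through C9, and the vinyl arm through C3. C9 is joined to C6, and C6 is doubly bonded to C5. C3 is doubly bonded to C8. I commit to the bond changes. C5-C8 forms. C9-C7 breaks. C6-C9 rises to a double bond. C7-C3 rises to a double bond. C5-C6 drops to a single bond. C3-C8 drops to a single bond. The six reacting atoms close a ring at the transition state, in a chair shape. The product is `C/[C:7](c1ncco1)=[CH:3]/[CH2:8][CH2:5][CH:6]=[CH2:9]`.

How high is the climb? The forecaster reasoned that bond breaking would run ahead of bond forming and leave allyl-like character at C7. It thought the heteroaryl ring would stabilise that character, and that the methyl group would add a little. The barrier should then lie below that of an unsubstituted hexadiene. For the reaction energy, the forecaster argued that a trisubstituted alkene conjugated with the ring would replace a fully substituted saturated carbon. The step was expected to be clearly exothermic.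

Now I need a convention: barriers are counted from the reactant at its lowest located minimum; unless something else is named they are given in electronic energy, in the gas phase, at ωB97M-V/def2-TZVP//B3LYP-D3(BJ)/def2-SVP. For this saddle point the calculation gives a barrier in electronic energy above the reactant at its lowest located minimum at ωB97M-V/def2-TZVP//B3LYP-D3(BJ)/def2-SVP in the gas phase that comes to 35.8 kcal/mol. On the height of the climb, the blind forecast of 30.0 kcal/mol for the barrier in electronic energy above the reactant at its lowest located minimum at ωB97M-V/def2-TZVP//B3LYP-D3(BJ)/def2-SVP in the gas phase lies 5.8 kcal/mol under the calculated value. Across the step I find a reaction energy in electronic energy between the separate, relaxed molecules of the two sides at ωB97M-V/def2-TZVP//B3LYP-D3(BJ)/def2-SVP in the gas phase that comes to -3.7 kcal/mol. The blind forecast of -10.0 kcal/mol for the reaction energy in electronic energy between the separate, relaxed molecules of the two sides at ωB97M-V/def2-TZVP//B3LYP-D3(BJ)/def2-SVP in the gas phase lies 6.3 kcal/mol under the calculated value.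

Next I change the kind of energy, one step at a time. With zero-point energy, going from electronic energy to electronic energy with zero-point energy at B3LYP-D3(BJ)/def2-SVP in the gas phase moves the barrier, counted from the reactant at its lowest located minimum, by 0.9 kcal/mol, which counts as about the same. The enthalpy of activation is the difference in enthalpy between the saddle point and the reactant, thermal terms included. Here going from electronic energy to enthalpy at B3LYP-D3(BJ)/def2-SVP in the gas phase lowers the barrier, counted from the reactant at its lowest located minimum, by 1.5 kcal/mol. Then the harmonic free energy: going from electronic energy to free energy (harmonic, 1 atm) at B3LYP-D3(BJ)/def2-SVP in the gas phase moves the barrier, counted from the reactant at its lowest located minimum, by 0.7 kcal/mol, which counts as about the same. Treating the low modes differently, I arrive at a barrier in free energy (low modes after Grimme, 1 atm) above the reactant at its lowest located minimum at ωB97M-V/def2-TZVP//B3LYP-D3(BJ)/def2-SVP in the gas phase that comes to 35.9 kcal/mol. The other standard state leaves me with a barrier in free energy (low modes after Grimme, 1 M) above the reactant at its lowest located minimum at ωB97M-V/def2-TZVP//B3LYP-D3(BJ)/def2-SVP in the gas phase that comes to 35.9 kcal/mol.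

Now the same geometries at other levels: with the saddle point and the minima on both sides kept as optimised at B3LYP-D3(BJ)/def2-SVP, the barrier in electronic energy above the reactant at its lowest located minimum in the gas phase comes to 26.8 kcal/mol at B3LYP-D3(BJ)/def2-SVP, 29.8 kcal/mol at B3LYP/6-31G(d), 33.5 kcal/mol at M06-2X/def2-TZVP, 35.7 kcal/mol at ωB97X-D/6-311+G(d,p) and 35.8 kcal/mol at ωB97M-V/def2-TZVP. I close with the media. For acetonitrile, going from the gas phase to the SMD (solvation model based on density) continuum model of acetonitrile at B3LYP-D3(BJ)/def2-SVP, in electronic energy, moves the barrier, counted from the reactant at its lowest located minimum, by 0.3 kcal/mol, which counts as about the same. For toluene, going from the gas phase to the SMD (solvation model based on density) continuum model of toluene at B3LYP-D3(BJ)/def2-SVP, in electronic energy, moves the barrier, counted from the reactant at its lowest located minimum, by 0.3 kcal/mol, which counts as about the same.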